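Take the drawing as it stands: `[CH3:5][OH:1].C[C@H](C(F)(F)F)[CH:8]=[O:3]>>[CH2:5]=[O:1].C[C@H](C(F)(F)F)[CH2:8][OH:3]`. C5 carries O1 and H5, and O1 carries H1. C8 is a carbonyl carbon bound to O3, and its neighbouring carbon bears a methyl group and the trifluoromethyl group.

As drawn, from left to right, this step is an uncatalysed transfer of two hydrogens from an alcohol to a carbonyl group.

What has to change? H5-C5 breaks and H5-C8 forms, while O1-H1 breaks and H1-O3 forms. C5-O1 rises to a double bond and C8-O3 drops to a single bond.

How hard should this be, judged from the structures alone? The forecaster expected the main cost to lie in a partly ionic cyclic transition state. The forecaster reasoned that the carbonyl would have no metal or acid to polarise it. The trifluoromethyl group should pull electron density from the carbonyl and trim the barrier a little. For the energy balance, formaldehyde was expected to be the least stabilised carbonyl. The forecaster reasoned that losing the alkyl stabilisation of the aldehyde would make the step uphill. The trifluoromethyl group should trim that cost by weakening the aldehyde's carbonyl.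

Before any number can answer this, the terms of the count must be fixed: the level is ωB97M-V/def2-TZVP//B3LYP-D3(BJ)/def2-SVP in the gas phase and the energies are given in electronic energy, unless something else is named; a barrier is counted from the separated molecules. The calculation finds a barrier of 29.0 kcal/mol in electronic energy above the separated molecules at ωB97M-V/def2-TZVP//B3LYP-D3(BJ)/def2-SVP in the gas phase. On the height of the climb, the blind forecast of 38.0 kcal/mol for the barrier in electronic energy above the separated molecules at ωB97M-V/def2-TZVP//B3LYP-D3(BJ)/def2-SVP in the gas phase came out 9.0 kcal/mol too high.

What changes if the count starts from the complex that the two partners form? There the climb is a barrier of 34.5 kcal/mol in electronic energy above the complex of the two partners at ωB97M-V/def2-TZVP//B3LYP-D3(BJ)/def2-SVP in the gas phase. How far apart do the two zeros lie at the level of the geometry? Counted from the complex of the two partners the barrier in electronic energy at B3LYP-D3(BJ)/def2-SVP in the gas phase is 10.0 kcal/mol higher than counted from the separated molecules. One caution: in a basis of this size each partner borrows the other's basis functions once the two are close, which lowers the complex and the transition state by a few kcal/mol against the separated molecules (basis-set superposition).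

What do other levels make of the same geometries? The barrier in electronic energy above the separated molecules in the gas phase, always with the saddle point and the minima on both sides as optimised at B3LYP-D3(BJ)/def2-SVP, comes to 19.6 kcal/mol at B3LYP-D3(BJ)/def2-SVP, 27.7 kcal/mol at B3LYP/6-31G(d), 17.6 kcal/mol at PBE0-D3(BJ)/def2-SVP, 27.8 kcal/mol at ωB97X-D/def2-TZVP and 29.0 kcal/mol at ωB97M-V/def2-TZVP. How far does each move stand from the starting level? In electronic energy in the gas phase, the change from B3LYP-D3(BJ)/def2-SVP to B3LYP/6-31G(d)//B3LYP-D3(BJ)/def2-SVP raises the barrier, counted from the separated molecules, by 8.1 kcal/mol, and in electronic energy in the gas phase, the change from B3LYP-D3(BJ)/def2-SVP to ωB97X-D/def2-TZVP//B3LYP-D3(BJ)/def2-SVP raises the barrier, counted from the separated molecules, by 8.2 kcal/mol. A third comparison has the other sign: in electronic energy in the gas phase, the change from B3LYP-D3(BJ)/def2-SVP to PBE0-D3(BJ)/def2-SVP//B3LYP-D3(BJ)/def2-SVP lowers the barrier, counted from the separated molecules, by 2.0 kcal/mol.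

What does a continuum around the molecules do to the climb? Going from the gas phase to a conductor-like polarizable continuum model of acetonitrile at B3LYP-D3(BJ)/def2-SVP, in electronic energy, raises the barrier, counted from the separated molecules, by 2.4 kcal/mol, and going from the gas phase to the SMD (solvation model based on density) continuum model of acetonitrile at B3LYP-D3(BJ)/def2-SVP, in electronic energy, raises the barrier, counted from the separated molecules, by 1.4 kcal/mol. Going from the gas phase to a conductor-like polarizable continuum model of toluene at B3LYP-D3(BJ)/def2-SVP, in electronic energy, raises the barrier, counted from the separated molecules, by 1.4 kcal/mol, and going from the gas phase to the SMD (solvation model based on density) continuum model of toluene at B3LYP-D3(BJ)/def2-SVP, in electronic energy, moves the barrier, counted from the separated molecules, by 0.7 kcal/mol, which counts as about the same.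

Where does the step lead? The step has a reaction energy in electronic energy between the separate, relaxed molecules of the two sides at ωB97M-V/def2-TZVP//B3LYP-D3(BJ)/def2-SVP in the gas phase that comes to 2.3 kcal/mol. Its path shows a reaction energy in electronic energy between the minima at the two ends of the path at ωB97M-V/def2-TZVP//B3LYP-D3(BJ)/def2-SVP in the gas phase that comes to 3.0 kcal/mol. The same path shows a reaction energy in electronic energy between the minima at the two ends of the path at B3LYP-D3(BJ)/def2-SVP in the gas phase that comes to 4.3 kcal/mol. The blind forecast of 4.0 kcal/mol for the reaction energy in electronic energy between the separate, relaxed molecules of the two sides at ωB97M-V/def2-TZVP//B3LYP-D3(BJ)/def2-SVP in the gas phase came out 1.7 kcal/mol too high, which counts as a hit.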